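`FC(F)(F)[C:3]#[N+:9][O-:2].C[C:6](C)=[CH:4]Cl`

Let us start with the bonds. C3-C6 forms and O2-C4 forms; these are the two new bonds of the step, and no bond of the drawn structures breaks outright. Where do these atoms sit? Look at the first molecule, `FC(F)(F)[C:3]#[N+:9][O-:2]`. C3 carries the trifluoromethyl group and is triply bonded to N9, which bears the formal positive charge; O2, on the other side of N9, bears the negative one. Now the second molecule, `C[C:6](C)=[CH:4]Cl`. C6 carries two methyl groups, and C4 carries the chlorine and one hydrogen. C3-N9 drops to a double bond, and C6-C4 drops to a single bond. What comes out is `C[C:6]1(C)[C:3](C(F)(F)F)=[N:9][O:2][C@@H:4]1Cl`, in which you can trace a five-membered ring through the atoms you have just met, with the chlorine on the carbon next to oxygen.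

At the saddle point the reacting atoms O2, N9, C3, C6 and C4 form a ring of five atoms. That saddle point, and the minima on both sides of it, were optimised at B3LYP-D3(BJ)/def2-SVP in the gas phase. Every other level you will hear about is a single point on those geometries.

Now you need energies, and you need a convention for them: what follows is electronic energy at B3LYP-D3(BJ)/def2-SVP in the gas phase wherever nothing else is named, with each barrier counted from the separated molecules. How high is the climb to the saddle point? The calculation finds a barrier in electronic energy above the separated molecules at B3LYP-D3(BJ)/def2-SVP in the gas phase that comes to 9.8 kcal/mol. And what is the energy of the ring product against the two molecules? Here the result is a reaction energy in electronic energy between the separate, relaxed molecules of the two sides at B3LYP-D3(BJ)/def2-SVP in the gas phase that comes to -48.2 kcal/mol.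

What does a second basis set under the same functional say of this saddle point? You get a barrier in electronic energy above the separated molecules at B3LYP-D3(BJ)/def2-TZVP//B3LYP-D3(BJ)/def2-SVP in the gas phase that comes to 13.5 kcal/mol. As for the shift, going from B3LYP-D3(BJ)/def2-SVP to B3LYP-D3(BJ)/def2-TZVP//B3LYP-D3(BJ)/def2-SVP, in electronic energy in the gas phase, raises the barrier, counted from the separated molecules, by 3.7 kcal/mol. For the whole step this level has a reaction energy in electronic energy between the separate, relaxed molecules of the two sides at B3LYP-D3(BJ)/def2-TZVP//B3LYP-D3(BJ)/def2-SVP in the gas phase that comes to -42.8 kcal/mol.

Which level is left? Keep the first basis set and change the functional, and the computed answer is a barrier in electronic energy above the separated molecules at PBE0-D3(BJ)/def2-SVP//B3LYP-D3(BJ)/def2-SVP in the gas phase that comes to 10.8 kcal/mol. Alongside it stands a reaction energy in electronic energy between the separate, relaxed molecules of the two sides at PBE0-D3(BJ)/def2-SVP//B3LYP-D3(BJ)/def2-SVP in the gas phase that comes to -53.9 kcal/mol. Outside that comparison, ωB97M-V/def2-TZVP, which benchmarks usually find more accurate, gives this step a reaction energy of -55.5 kcal/mol on the same geometries.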